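`COc1ccccc1[C:5]1=[CH:2][CH2:6][O:3][S@@:4](=O)[CH2:8]1>>COc1ccccc1[C:5]([CH:2]=[CH2:6])=[CH2:8].O=[S:4]=[O:3]`

`O=[S@@:4]1[CH2:8][CH:5]=[CH:2][CH2:6][O:3]1>>O=[S:4]=[O:3].[CH2:8]=[CH:5][CH:2]=[CH2:6]`

Taken from left to right as drawn, the one reaction is a retro-hetero-Diels-Alder loss of sulfur dioxide from a sultine to a diene and so is the other.

One change separates the two structures: the 2-methoxyphenyl member carries a 2-methoxyphenyl group on C5, and the hydrogen member carries a hydrogen atom there. Left-hand side, both members: one molecule, a six-membered ring that runs C5, C2, C6, O3, S4, C8 and back to C5. C5-C2 is the ring's double bond, and S4 also bears an oxygen outside the ring. Right-hand side, both members: two separate molecules, the open-chain diene and sulfur dioxide. The ring is gone. C8-S4 breaks and C6-O3 breaks. C8-C5 rises to a double bond, C2-C6 rises to a double bond, O3-S4 rises to a double bond, and C5-C2 drops to a single bond. The diene chain reads C8, C5, C2, C6. Sulfur dioxide holds S4, O3 and the oxygen already double-bonded to S4. The changed group stays on C5 on both sides: a ring atom on the left, an inner carbon of the diene on the right. C5 is itself an atom whose bonds change, through C8-C5 and C5-C2, and the group's point of attachment is next to C8 and C2. The methoxy group of the 2-methoxyphenyl member sits further off, on the phenyl carbon adjacent to the one bonded to C5.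

The four numbers rest on the structures optimised at B3LYP-D3(BJ)/def2-SVP; lower means more negative or less positive, and a lower member is named only where the two differ by more than 1.0 kcal/mol; for both members the reaction energy is taken between the separate, relaxed molecules of the two sides, right-hand side less left-hand side; the reaction energies compared are electronic ones, for the gas phase. At B3LYP/def2-SVP, 11.7 kcal/mol is computed as the reaction energy of the 2-methoxyphenyl member, 8.2 kcal/mol as that of the hydrogen member, so that the hydrogen member lies 3.5 kcal/mol lower. For the reaction energy at B3LYP-D3(BJ)/def2-SVP the calculation returns 17.7 kcal/mol for the 2-methoxyphenyl member and 14.4 kcal/mol for the hydrogen member: the hydrogen member is lower in reaction energy by 3.3 kcal/mol. The difference, the hydrogen member's reaction energy less the 2-methoxyphenyl member's, is what a formal exchange would cost or give: the hydrogen member's reaction forwards together with the 2-methoxyphenyl member's backwards. As the level changes, the 2-methoxyphenyl member's reaction energy shifts by +6.0 kcal/mol, the hydrogen member's by +6.2 kcal/mol; the difference between the two changes by 0.2 kcal/mol, from -3.5 kcal/mol to -3.3 kcal/mol. In this class, where 240 pairs of 221 reactions are counted, this change of level shifts a reaction energy by 7.8 kcal/mol and the difference within a pair by 0.2 kcal/mol, median sizes; in eight pairs out of ten the difference changes by at most 0.8 kcal/mol; for the 129 pairs that can be ranked at B3LYP/def2-SVP, the ranking at B3LYP-D3(BJ)/def2-SVP is the same in 121, reversed in none and too close to call in 8; that count includes this pair. For one more pair from the class, the difference at B3LYP-D3(BJ)/def2-SVP can be put equal to the one at B3LYP/def2-SVP, a rule that is off by 0.8 kcal/mol or less eight times out of ten; in 121 of the 129 ranked pairs the lower member stays the same; the 0.2 kcal/mol of a difference compares with 7.8 kcal/mol for a reaction energy on its own: at least double; the 0.8 kcal/mol reflects how the differences scatter, not how accurate either level is. For this pair the rule is off by 0.2 kcal/mol, a miss within the 0.8 kcal/mol that covers eight pairs in ten; the hydrogen member stays the lower member, at B3LYP/def2-SVP and at B3LYP-D3(BJ)/def2-SVP.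

How often such an estimate holds was counted on some computed cases of the class; for further cases it may hold less often.

The def2-SVP basis is too small for the bonds of oxidised sulfur. B3LYP-D3(BJ)/def2-SVP puts the reaction energies too high: on the same geometries ωB97M-V/def2-TZVP gives +11.1 kcal/mol for the 2-methoxyphenyl member and +8.8 kcal/mol for the hydrogen member.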